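What can be read off the drawings before any energy is asked for? In the azide `N#CC[N:1]=[N+:8]=[N-:4]` the nitrogen N1 carries a methylene group that bears a cyano group, N8 is the middle nitrogen with the formal positive charge, and N4 is the free end with the formal negative charge. In the alkene `C/[CH:6]=[CH:7]/OC` C7 carries the methoxy group and C6 carries a methyl group. In the product `CO[C@H:7]1[N:4]=[N:8][N:1](CC#N)[C@@H:6]1C` N1-C6 forms and N4-C7 forms, and the molecule holds a ring of five atoms.

What would one say of the energies from this alone? The forecaster reasoned that the methoxy group should polarise the alkene and that the cyano group should draw electron density out of the azide. It thought that such a pairing would ease the addition relative to a plain alkene, while bending the azide and distorting the alkene would still be expected to cost energy. For the reaction energy, the forecaster argued that no bond is broken and that two pi bonds would be traded for two sigma bonds. It expected the step to be strongly downhill.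

Which barrier is meant? The convention has to be fixed: energies are given in electronic energy at ωB97M-V/def2-TZVP//B3LYP-D3(BJ)/def2-SVP in the gas phase, unless something else is named, and a barrier is counted from the separated molecules. The saddle point then stands at a 21.8 kcal/mol barrier in electronic energy above the separated molecules at ωB97M-V/def2-TZVP//B3LYP-D3(BJ)/def2-SVP in the gas phase. On the height of that climb, the blind forecast of 15.5 kcal/mol for the barrier in electronic energy above the separated molecules at ωB97M-V/def2-TZVP//B3LYP-D3(BJ)/def2-SVP in the gas phase was 6.3 kcal/mol too low. Across the two sides the calculation finds a reaction energy in electronic energy between the separate, relaxed molecules of the two sides at ωB97M-V/def2-TZVP//B3LYP-D3(BJ)/def2-SVP in the gas phase that comes to -34.1 kcal/mol. The blind forecast of -31.0 kcal/mol for the reaction energy in electronic energy between the separate, relaxed molecules of the two sides at ωB97M-V/def2-TZVP//B3LYP-D3(BJ)/def2-SVP in the gas phase was 3.1 kcal/mol too high.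

What does the kind of energy change? With the vibrations at rest counted in, going from electronic energy to electronic energy with zero-point energy at B3LYP-D3(BJ)/def2-SVP in the gas phase moves the barrier, counted from the separated molecules, by 0.5 kcal/mol, which counts as about the same. The enthalpy of activation is the heat content of the saddle point minus that of the starting molecules, thermal energy of motion included. Here going from electronic energy to enthalpy at B3LYP-D3(BJ)/def2-SVP in the gas phase moves the barrier, counted from the separated molecules, by 0.1 kcal/mol, which counts as about the same. Free energy is another matter: going from electronic energy to free energy (harmonic, 1 atm) at B3LYP-D3(BJ)/def2-SVP in the gas phase raises the barrier, counted from the separated molecules, by 12.9 kcal/mol. Treating the low modes differently yields a 35.4 kcal/mol barrier in free energy (low modes after Grimme, 1 atm) above the separated molecules at ωB97M-V/def2-TZVP//B3LYP-D3(BJ)/def2-SVP in the gas phase. With the other standard state, one obtains a 32.8 kcal/mol barrier in free energy (harmonic, 1 M) above the separated molecules at ωB97M-V/def2-TZVP//B3LYP-D3(BJ)/def2-SVP in the gas phase.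

What does the level do on the same geometries? Side by side, the barrier in electronic energy above the separated molecules in the gas phase, always with the saddle point and the minima on both sides as optimised at B3LYP-D3(BJ)/def2-SVP, comes to 14.8 kcal/mol at B3LYP-D3(BJ)/def2-SVP, 20.7 kcal/mol at M06-2X/6-311+G(d,p), 20.3 kcal/mol at ωB97X-D/6-311+G(d,p) and 21.8 kcal/mol at ωB97M-V/def2-TZVP. Against the geometry's own level, in electronic energy in the gas phase, the change from B3LYP-D3(BJ)/def2-SVP to M06-2X/6-311+G(d,p)//B3LYP-D3(BJ)/def2-SVP raises the barrier, counted from the separated molecules, by 5.8 kcal/mol, and in electronic energy in the gas phase, the change from B3LYP-D3(BJ)/def2-SVP to ωB97X-D/6-311+G(d,p)//B3LYP-D3(BJ)/def2-SVP raises the barrier, counted from the separated molecules, by 5.5 kcal/mol.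

And the medium? For acetonitrile, going from the gas phase to a conductor-like polarizable continuum model of acetonitrile at B3LYP-D3(BJ)/def2-SVP, in electronic energy, raises the barrier, counted from the separated molecules, by 1.3 kcal/mol, whereas going from the gas phase to the SMD (solvation model based on density) continuum model of acetonitrile at B3LYP-D3(BJ)/def2-SVP, in electronic energy, moves the barrier, counted from the separated molecules, by 0.2 kcal/mol, which counts as about the same. For toluene, going from the gas phase to a conductor-like polarizable continuum model of toluene at B3LYP-D3(BJ)/def2-SVP, in electronic energy, moves the barrier, counted from the separated molecules, by 0.8 kcal/mol, which counts as about the same, and going from the gas phase to the SMD (solvation model based on density) continuum model of toluene at B3LYP-D3(BJ)/def2-SVP, in electronic energy, moves the barrier, counted from the separated molecules, by 0.7 kcal/mol, which counts as about the same.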